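Which bonds have to be made and which broken? Read them off the reaction as drawn: `C[C:5]([CH+]/[CH:9]=[CH:6]/C(F)(F)F)=[CH2:7]>>C[C+:5]1C=[CH:9][C@@H:6](C(F)(F)F)[CH2:7]1`. As drawn, from left to right, this step is a 4 pi electrocyclic ring closure of a pentadienyl cation. One bond has to be made, C7-C6, and no bond has to be broken. Two double bonds change as well: C7-C5 drops to a single bond, and C9-C6 drops to a single bond.

Now walk along the reactant with me. What do you have in `[CH2:7]=[C:5](C)[CH+]/[CH:9]=[CH:6]/C(F)(F)F`? You have an open chain of five carbons, with C7 at one end and C6 at the other. C7 is a methylene end, doubly bonded to C5, and C5 carries a methyl group. Next to C5 stands the one carbon of the chain that has no label; it bears one hydrogen and the formal positive charge. That carbon is joined to C9, and C9 is doubly bonded to C6. What sits on C6? You find one hydrogen and the trifluoromethyl group, and that group is drawn trans to the charged carbon across the C9-C6 double bond. So the two atoms that have to meet carry different things: C7 has two hydrogens, and C6 has a hydrogen and the trifluoromethyl group.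

What is new in `C[C+:5]1C=[CH:9][C@@H:6](C(F)(F)F)[CH2:7]1`? You now have a five-membered ring, closed by C7-C6. C6 is a stereocentre, drawn with a defined configuration. C5 still has its methyl group and now bears the formal positive charge, and the one double bond of the ring joins C9 to the unlabelled carbon.

Barriers from the reactant at its lowest located minimum, in electronic energy, in the gas phase, on geometries optimised at B3LYP-D3(BJ)/def2-SVP. From B3LYP-D3(BJ)/def2-SVP to B3LYP-D3(BJ)/def2-TZVP this step's barrier goes from 10.2 kcal/mol to 10.6 kcal/mol: by +0.4 kcal/mol. That move has a median of 0.0 kcal/mol in its class (188 steps computed alike) and runs from -0.8 kcal/mol to +0.4 kcal/mol in eight of ten: this step lies at the upper edge of that span. A small median move, 0.0 kcal/mol: what counts on a next step of this class computed alike is the allowance, 0.8 kcal/mol around the barrier at B3LYP-D3(BJ)/def2-SVP with the median added: it held in eight of ten or more of these steps. For this step too the sum came within the allowance: 10.2 kcal/mol, 0.4 kcal/mol from its barrier at B3LYP-D3(BJ)/def2-TZVP; with nothing added the two barriers lie 0.4 kcal/mol apart; this step is itself among the 188 steps counted.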